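Let us begin with what the forecaster could see, and what it could not. It had the two drawn structures, the list of bonds that change, the level and the medium. It had no number from any calculation. You are in the same position for the moment, so look at the reaction with me: `C=[C:1](C)[CH2:4][C:3](ON)=[O:5]>>C=[C:1](C)[O:5][C:3](ON)=[CH2:4]`.

What can you read off the drawing? In the reactant `C=[C:1](C)[CH2:4][C:3](=[O:5])ON`, C1 bears a methyl group and a terminal methylene group, and it is bonded to C4. C4 is bonded to C3, and C3 carries the carbonyl oxygen O5 and an oxygen that bears an amino group. In the product `C=[C:1](C)[O:5][C:3](=[CH2:4])ON`, C1 is bonded to O5. So C1-O5 forms and C1-C4 breaks. C3-C4 rises to a double bond, and C3-O5 drops to a single bond. How many atoms take part? Four, and at the transition state they form a ring of four atoms.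

Now the forecast. The forecaster reasoned that C1 is an alkenyl carbon and that the migrating group could therefore not easily use its back lobe. It thought that a four-centre arrangement of this kind would be orbitally disfavoured, so it expected C1 to be partly bonded to both C4 and O5 in a tight ring. The forecaster argued that the group on C3 should make O5 a weaker nucleophile, which would push the barrier up slightly. The forecaster judged that the product should lie above the reactant. The forecaster concluded that the transition state would be late, with the forming bond expected to be fairly short and the breaking bond expected to be considerably stretched.

What does the calculation give? Geometry comes before energy here. The saddle point shows lengths of 1.82 Å for C1-O5 and 2.13 Å for C1-C4 at the transition state. To ask how much bonding is left in each, you need a convention: bond orders are Wiberg bond orders in the IAO basis and charges are IAO charges, at B3LYP-D3(BJ)/def2-SVP on the data set's geometries. With that in hand, the calculation gives a bond order of 0.47 for C1-O5 at the transition state and a bond order of 0.43 for C1-C4. The two bonds inside the three-atom unit come out with a bond order of 1.27 for C3-C4 and a bond order of 1.39 for C3-O5. On how far each of the two has come: C1-O5 stands at 48% of its change in bond order, and C1-C4 stands at 58% of its change in bond order. As an average, the two forming and breaking bonds have made 53% of their change in bond order on average. The calculation also gives a synchronicity of 0.91 at the transition state.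

Now to the energies, and here too a convention is needed: the level is B3LYP-D3/TZVP in the gas phase and the energies are given in electronic energy, unless something else is named; a barrier is counted from the reactant as the data set optimised it on its own. The energies are the RGD1 data set's own, at B3LYP-D3/TZVP; the set assigned the saddle point to this reaction with a trained classifier and reports no path followed from it at a DFT level; bond orders and charges are ours, at B3LYP-D3(BJ)/def2-SVP on the data set's geometries. How high is the climb? The calculation gives a barrier of 90.8 kcal/mol in electronic energy at B3LYP-D3/TZVP in the gas phase (above the reactant as the data set optimised it on its own). Where does the product stand? The calculation gives a reaction energy of 33.9 kcal/mol in electronic energy at B3LYP-D3/TZVP in the gas phase (between the molecules of the two sides, each as the data set optimised it on its own). For the back reaction it gives a 57.0 kcal/mol reverse barrier in electronic energy at B3LYP-D3/TZVP in the gas phase (above the product as the data set optimised it on its own).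

That leaves the verdicts, item by item. On the forming bond: the blind forecast of 1.90 Å for C1-O5 at the transition state came out 0.08 Å too long, which counts as a hit. On the breaking bond: the forecast of 2.15 Å for C1-C4 came out 0.02 Å too long, which counts as a hit. On the look of the saddle point: the blind forecast that the transition state would be late does not hold: the saddle point is central. On the height: the blind forecast of 48.0 kcal/mol for the barrier in electronic energy at B3LYP-D3/TZVP in the gas phase (above the reactant as the data set optimised it on its own) came out 42.8 kcal/mol too low.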